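Which bonds have to be made and broken in `COC[C:6](=[S:2])[O:3][c:8]1ccccc1>>COC[C:6]([S:2][c:8]1ccccc1)=[O:3]`? The bond C8-S2 has to form, and the bond C8-O3 has to break.

The step drawn here, read from left to right, is a 1,3 shift of an aryl group from oxygen to sulfur in O-aryl thiono compounds.

What does the reactant hold at these atoms? C6 carries S2 by a double bond and O3 by a single bond, and its remaining substituent is a methoxymethyl group, a methylene joined to C6 and capped by an ether oxygen with a methyl group. O3 bridges C6 and C8. C8 belongs to a six-membered benzene ring, and this ring is attached to the chain through C8 alone. S2 bears nothing except C6.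

What else changes around C6? The bonds from C6 to the two heteroatoms exchange their roles: C6-S2 drops to a single bond, and O3-C6 rises to a double bond.

What is new in the product? S2 now bears two carbons, C6 and the ring carbon C8, while O3 is a carbonyl oxygen bonded to C6 alone.

Barriers from the reactant at its lowest located minimum, in electronic energy, in the gas phase, on geometries optimised at B3LYP-D3(BJ)/def2-SVP.

The barrier of this step: 41.6 kcal/mol at B3LYP-D3(BJ)/def2-SVP; 39.3 kcal/mol at B3LYP-D3(BJ)/def2-TZVP; the move, -2.3 kcal/mol.

The moves of 253 steps computed alike in its class have the median -2.3 kcal/mol; between -2.5 kcal/mol and -1.9 kcal/mol fall eight of ten moves: this step lies inside that span.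

What carries over to a next step computed alike is the barrier at B3LYP-D3(BJ)/def2-SVP plus the class's median, with an allowance of 0.4 kcal/mol, as an estimate of the barrier at B3LYP-D3(BJ)/def2-TZVP: in the class itself that held for eight of ten or more of the steps.

This step's own barriers, 41.6 kcal/mol at B3LYP-D3(BJ)/def2-SVP and 39.3 kcal/mol at B3LYP-D3(BJ)/def2-TZVP, differ by 2.3 kcal/mol; the class's median added gives a sum of 39.3 kcal/mol, 0.0 kcal/mol away: within the allowance.

This step is one of the 253 steps counted.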